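`C[C:5](C)=[N+:3]=[N-:9].CC(C)N(C)[C:2]#[N:1]`

Notes to self on this one, for rereading later. The ring to keep in view has five atoms: C5, N3, N9, N1 and C2. The step as drawn: `C[C:5](C)=[N+:3]=[N-:9].CC(C)N(C)[C:2]#[N:1]>>CC(C)N(C)[C:2]1=[N:1][N:9]=[N:3][C:5]1(C)C`. As drawn, from left to right, this step is a 1,3-dipolar cycloaddition of a diazo compound to a cyano group. Partner A is `C[C:5](C)=[N+:3]=[N-:9]`, which bears N3, C5 and N9, and partner B is `CC(C)N(C)[C:2]#[N:1]`, which bears N1 and C2.

Reading the right side against the left: C5-C2 is a new bond, N9-N1 is a new bond, and these two close the ring. C5-N3 drops to a single bond. C2-N1 is a triple bond on the left and a double bond on the right. On the left, N3 carries the formal plus and N9 the formal minus; the ring on the right carries no formal charge. As for neighbours, C5 bears two methyl groups, and C2 bears a nitrogen with one methyl and one isopropyl group.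

That leaves plenty open. Does the ring close in a single passage, or is there an intermediate on the way? How long are the new bonds at the saddle point, and how far has each one come? Which partner gives electrons? What does it cost to bend each partner into shape? How high is the climb, and where does the step end?

Start with the path itself: in the calculation, the path runs in one stage. The optimised saddle point has C5-C2 at 2.15 Å and N9-N1 at 2.24 Å at the transition state. For scale, the finished ring has C5-C2 at 1.52 Å at the product end of the path and N9-N1 at 1.40 Å.

Lengths alone leave the question of progress open, and bond orders speak to it. Note for later: by bond order is meant the Wiberg bond order in the IAO basis, by charge the IAO charge, at B3LYP-D3(BJ)/def2-SVP. The bond order of C5-C2 at the transition state, 0.37, is larger than that of N9-N1, 0.27. As for the share of the change, C5-C2 has made 38% of its change in bond order at the transition state, and N9-N1 has made 24% of its change in bond order. On average the two forming bonds stand at 31% of their change in bond order. The pair of new bonds shows a synchronicity of 0.78 at the transition state. Among the bonds already present stand C5-N3 with a bond order of 1.18 at the transition state, C2-N1 with a bond order of 2.37 and N3-N9 with a bond order of 2.36. Placing the point on the path: this is an early transition state.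

Now the electrons, looking at the two nitrogen ends of the new bond. On partner A, set N9 with a charge of -0.19 e at the reactant end of the path beside N9 with a charge of -0.01 e at the transition state. On partner B, set N1 with a charge of -0.33 e at the reactant end of the path beside N1 with a charge of -0.38 e at the transition state.

Energies come next. From here on, unless the sentence names something else, read every energy as electronic energy at PBE0-D3(BJ)/def2-SVP on geometries from B3LYP-D3(BJ)/def2-SVP in the gas phase and every barrier as measured from the complex of the two partners. On the frontier orbitals, the gap from the HOMO of partner B to the LUMO of partner A at B3LYP-D3(BJ)/def2-SVP, 5.5 eV, is smaller than the gap from the HOMO of partner A to the LUMO of partner B at B3LYP-D3(BJ)/def2-SVP, 6.3 eV.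

Then the price of bending both molecules into their saddle-point shapes. The electronic distortion energy of partner A at B3LYP-D3(BJ)/def2-SVP in the gas phase, 19.6 kcal/mol, is larger than that of partner B, 17.3 kcal/mol. Set against that stands an electronic interaction energy of -18.4 kcal/mol between the two distorted partners at the transition state at B3LYP-D3(BJ)/def2-SVP in the gas phase.

How high is the climb? The calculation gives a 25.0 kcal/mol barrier above the complex of the two partners, in electronic energy at PBE0-D3(BJ)/def2-SVP//B3LYP-D3(BJ)/def2-SVP in the gas phase. What does a polar medium do to it? The barrier, counted from the separated molecules, rises by 1.8 kcal/mol on the way from the gas phase into the SMD (solvation model based on density) continuum model of acetonitrile, at B3LYP-D3(BJ)/def2-SVP, in electronic energy.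

Last question, where the step ends: the path closes with a reaction energy of -24.5 kcal/mol between the minima at the two ends of the path, in electronic energy at PBE0-D3(BJ)/def2-SVP//B3LYP-D3(BJ)/def2-SVP in the gas phase.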